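Which bonds have to be made and broken in `FC(F)(F)[C:2]([CH:4]=[C:7]=[O:8])=[O:1].C[C:3](c1ccc(Cl)cc1)=[O:6]>>C[C@@:3]1(c2ccc(Cl)cc2)[O:1][C:2](C(F)(F)F)=[CH:4][C:7](=[O:8])[O:6]1`? Two bonds form, O1-C3 and C7-O6, and as drawn no bond breaks outright. The other changes are double bonds turning single and one single bond turning double. C3-O6 drops to a single bond, O1-C2 drops to a single bond, and C4-C7 drops to a single bond. C2-C4 rises to a double bond. So you start with three double bonds in play and finish with one, and the two that vanish reappear as the two new single bonds.

Who are the partners? The molecule on the left of the plus sign is a ketene: C7 stands in a cumulated chain, double-bonded to C4 on one side and to O8 on the other. C4 carries one hydrogen and is joined to C2. C2 is a carbonyl carbon that bears the trifluoromethyl group and the double bond to O1. The second molecule is a chlorophenyl ketone: C3 bears a methyl group, a para-chlorophenyl ring and the double bond to O6.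

What do you get if you follow the atoms round? Start at C3, go to O1, on to C2, then C4, then C7, then O6 and back to C3. That is a six-membered ring with two ring oxygens, both bonded to C3.

Now look at each carbon in turn. C3 has three neighbours on the left and four on the right: the methyl group, the chlorophenyl ring, O1 and O6. Those four differ, so C3 is a stereocentre, and one configuration is drawn. C7 has two neighbours on the left and three on the right: C4, O6 and O8. You see the double bond to O8 drawn on both sides of the arrow, and C7 now stands as an ester carbon. C2 keeps its three neighbours, O1, C4 and the trifluoromethyl group, and C4 keeps its hydrogen. Neither side bears a formal charge.

Each number in a solvent rests on single points at the gas-phase geometries, in electronic energy at B3LYP-D3(BJ)/def2-SVP, and is set against the gas phase; the barrier is counted from the complex of the two partners; up to 0.5 kcal/mol counts as about the same. The calculation arrives at a barrier of 5.4 kcal/mol in the gas phase for this step. In the conductor-like model acetonitrile raises the barrier by 1.0 kcal/mol and toluene raises it by 0.5 kcal/mol: the second counts as about the same as in the gas phase. In SMD acetonitrile raises the barrier by 0.6 kcal/mol and toluene raises it by 0.2 kcal/mol: the second counts as about the same as in the gas phase. The conductor-like model and SMD lie within 0.5 kcal/mol of each other in the barrier, for each solvent. The charges are IAO charges. The labelled atoms are O1, C2, C4, C7 and O8 of the ketene and C3 and O6 of the chlorophenyl ketone: at them O1-C3 and C7-O6 form, O1-C2, C4-C7 and C3-O6 drop to single bonds, and C2-C4 rises to a double bond. The labelled atoms bear about as much charge, whatever its sign, at the transition state as at the reactant end of the path. Take 100 steps computed alike whose labelled atoms bear about as much charge, signs aside, at the transition state: acetonitrile in the conductor-like model lowers the barrier in 46 of them, leaves it about the same in 36 and raises it in 18; this step is among the 18 with the higher barrier; in SMD acetonitrile raises this step's barrier.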